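`C=C[C:1]([CH:8]=[CH2:7])=[O:6].C1[CH:4]=[CH:5]1`

We have two bonds to make, C7-C4 and O6-C5. C7-C4 forms at one end of the new ring, and O6-C5 forms at the other. Around them the old bonds shift. C1-O6 drops to a single bond. C7-C8 drops to a single bond. C4-C5 drops to a single bond. C8-C1 rises to a double bond. Let us put the vinyl case on the board as our working drawing: `C=C[C:1]([CH:8]=[CH2:7])=[O:6].C1[CH:4]=[CH:5]1>>C=C[C:1]1=[CH:8][CH2:7][C@@H:4]2C[C@@H:5]2[O:6]1`. The small ring `[CH:5]1=[CH:4]C1` stays the same in every member, and its double bond between C4 and C5 is the one that takes up the two new bonds. In all four members the reacting atoms form a ring of six atoms at the transition state: C1, C8, C7, C4, C5 and O6.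

What changes from member to member is one group, and it sits on C1, directly on that ring. We have `C=C[C:1](=[O:6])[CH:8]=[CH2:7]` with its vinyl group, `[CH2:7]=[CH:8][C:1](=[O:6])C1CC1` with a cyclopropyl group, `[CH2:7]=[CH:8][C:1](=[O:6])C(C)C` with an isopropyl group and `[CH2:7]=[CH:8][C:1](=[O:6])c1ccco1` with a 2-furyl group. On the board they fall into two pairs. Vinyl and 2-furyl join C1 through a carbon that carries a double bond. Cyclopropyl and isopropyl join C1 through a saturated carbon with one hydrogen. The group stays on C1 in the product, as in `C=CC1=CC[C@@H]2C[C@@H]2O1`.

So our questions are these. How high is the climb for each member? What else moves from member to member beside it? How far have the new bonds come at the transition state?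

We need a common footing for the energies. The level is ωB97M-V/def2-TZVP//B3LYP-D3(BJ)/def2-SVP in the gas phase and the energies are given in electronic energy, unless something else is named; a barrier is counted from the separated molecules. Setting vinyl beside cyclopropyl, the barrier in electronic energy above the separated molecules at ωB97M-V/def2-TZVP//B3LYP-D3(BJ)/def2-SVP in the gas phase for the cyclopropyl member, 11.8 kcal/mol, is higher than that for the vinyl member, 10.4 kcal/mol. Now the other two: the barrier in electronic energy above the separated molecules at ωB97M-V/def2-TZVP//B3LYP-D3(BJ)/def2-SVP in the gas phase for the isopropyl member, 11.4 kcal/mol, and that for the 2-furyl member, 11.1 kcal/mol, are about the same. Across the four members the calculation has a range of 1.4 kcal/mol between the lowest and the highest value of the barrier in electronic energy above the separated molecules at ωB97M-V/def2-TZVP//B3LYP-D3(BJ)/def2-SVP in the gas phase in the series.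

Next we look at one other quantity, the reaction energy, from the separate molecules to the product. In rising order of the reaction energy in electronic energy between the separate, relaxed molecules of the two sides at ωB97M-V/def2-TZVP//B3LYP-D3(BJ)/def2-SVP in the gas phase: the vinyl member, -56.7 kcal/mol; the isopropyl member, -54.8 kcal/mol, and the 2-furyl member, -54.3 kcal/mol, about the same; the cyclopropyl member, -52.6 kcal/mol.

Now we go back to the transition states and ask how far the bonds have changed there. By bond order is meant the Wiberg bond order in the IAO basis, at B3LYP-D3(BJ)/def2-SVP. In the calculation, the transition state is early in all four members. Where do the two forming bonds stand as a pair? On average the two forming bonds stand at 27% of their change in bond order at the transition state of the vinyl member, and on average the two forming bonds stand at 29% of their change in bond order at the transition state of the cyclopropyl member. On average the two forming bonds stand at 28% of their change in bond order at the transition state of the isopropyl member, and on average the two forming bonds stand at 29% of their change in bond order at the transition state of the 2-furyl member.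

Let us separate the pair. Which has come further, C7-C4 or O6-C5? At the transition state of the cyclopropyl member, C7-C4 is further along than O6-C5. C7-C4 has covered 37% of the way to its product bond order at the transition state of the cyclopropyl member, and O6-C5 has covered 21% of the way to its product bond order. C7-C4 is further along than O6-C5 at the transition state of the isopropyl member. For the remaining two we simply write the values on the board. C7-C4 has covered 34% of the way to its product bond order at the transition state of the vinyl member, and O6-C5 has covered 21% of the way to its product bond order. C7-C4 has covered 36% of the way to its product bond order at the transition state of the 2-furyl member, and O6-C5 has covered 22% of the way to its product bond order.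

One last quantity: how evenly do the two new bonds develop? For the pair with the double bond next to C1, the calculation has a synchronicity of 0.77 at the transition state of the vinyl member and a synchronicity of 0.76 at the transition state of the 2-furyl member. For the pair with the saturated carbon next to C1, we write down a synchronicity of 0.73 at the transition state of the cyclopropyl member and a synchronicity of 0.73 at the transition state of the isopropyl member.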